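`C[C:5](C)=[CH2:7].C[N:6]([OH:2])[O:9]N`

The bonds that change lie in a ring of six atoms: C7, H2, O2, N6, O9 and C5. The alkene `[CH2:7]=[C:5](C)C` brings C5 and C7, joined by a double bond as drawn. The other molecule, `C[N:6]([OH:2])[O:9]N`, brings the remaining four: N6 carries a hydroxyl group, O2 with H2, and also O9, which bears an amino group.

Written with labels, the reaction is `C[C:5](C)=[CH2:7].C[N:6]([OH:2])[O:9]N>>C[N:6]=[O:2].C[C:5](C)([O:9]N)[CH3:7]`. Reading the two sides against each other gives the list of changes. C7-H2 forms and C5-O9 forms. H2-O2 breaks and O9-N6 breaks. N6-O2 rises to a double bond, and C5-C7 drops to a single bond. The products are the nitroso compound `CN=O` and `C[C:5](C)([CH3:7])[O:9]N`, in which C5 holds three methyl groups and O9.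

Several things are open. How does H2 pass from O2 to C7? Where on the path does the transition state lie? How high is the barrier?

Two conventions are needed for what comes next. For the bonds, the charges are IAO charges and the bond orders are of Wiberg's kind, in the IAO basis. For the energies, what follows is electronic energy at B3LYP-D3(BJ)/def2-SVP in the gas phase wherever nothing else is named, with each barrier counted from the complex of the two partners.

Where do the four bonds stand at the reactant end of the path? The atoms to look at are H2, between its oxygen and the methylene carbon, and O9, between nitrogen and C5. In the calculation, at 1% of the stretch of the path in which the bonds change the electronic energy at B3LYP-D3(BJ)/def2-SVP in the gas phase is 10.9 kcal/mol above the complex of the two partners, with C7-H2 at 1.90 Å (bond order 0.07), C5-O9 at 2.55 Å (0.02), H2-O2 at 0.98 Å (0.78), O9-N6 at 1.59 Å (0.79).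

Next comes the hydrogen itself. It has one bond to give up and one to make, and the question is how these two changes relate. The computed path settles it: along the path H2-O2 and C7-H2 change together.

Where is the top of the path? According to the calculation, the transition state lies at 33% of the stretch of the path in which the bonds change. Among the bonds there, C7-H2 is further along than C5-O9 at the transition state.

How high is that top? The path's own level yields a barrier in electronic energy above the complex of the two partners at B3LYP-D3(BJ)/def2-SVP in the gas phase that comes to 33.9 kcal/mol. A single-point energy on the same geometry leads to a barrier in electronic energy above the complex of the two partners at ωB97M-V/def2-TZVP//B3LYP-D3(BJ)/def2-SVP in the gas phase that comes to 45.0 kcal/mol.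

What remains is the product end. There the things to look at are the distance between O9 and its new carbon partner, the gap between O9 and N6, and how H2 stands relative to O2. On the computed path, at 99% of the stretch of the path in which the bonds change the electronic energy at B3LYP-D3(BJ)/def2-SVP in the gas phase is 8.0 kcal/mol below the complex of the two partners, with C7-H2 at 1.09 Å (bond order 0.93), C5-O9 at 1.48 Å (0.88), H2-O2 at 1.98 Å (0.03), O9-N6 at 2.26 Å (0.12).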